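Two bonds have to be made in the step `C[CH:3]=[N+:7]=[N-:4].c1ccc(C[C:1]#[CH:9])nc1>>C[C@H:3]1[N:7]=[N:4][CH:9]=[C:1]1Cc1ccccn1`: C3-C1 and N4-C9. In the diazo compound `C[CH:3]=[N+:7]=[N-:4]`, C3 is the carbon carrying a methyl group and a hydrogen, and it is bonded to N7, the central nitrogen, which in turn is bonded to the terminal nitrogen N4. C1 is the inner carbon of the alkyne in `[CH:9]#[C:1]Cc1ccccn1`, joined to the methylene group that links it to the pyridine ring; C9 is the terminal carbon and carries a hydrogen. The partners are joined at both ends of the three-atom unit C3, N7, N4 and at both ends of C1-C9. C3-N7 drops to a single bond. C1-C9, drawn as a triple bond on the left, is drawn as a double bond on the right. The bond between N7 and N4 is drawn double on both sides of the arrow. In `C[C@H:3]1[N:7]=[N:4][CH:9]=[C:1]1Cc1ccccn1` a five-membered ring runs through C3, N7, N4, C9 and C1, and C3 now carries four different groups. C9 keeps its hydrogen, and C3 keeps its methyl group and hydrogen. The methylene group and the pyridine ring stand outside the ring, attached at C1.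

The step drawn here, read from left to right, is a 1,3-dipolar cycloaddition of a diazo compound to an alkyne.

Throughout, by bond order is meant the Wiberg bond order in the IAO basis, by charge the IAO charge. Barriers are counted from the complex of the two partners; unless something else is named they are given in electronic energy, in the gas phase, at B3LYP-D3(BJ)/def2-SVP.

What do C3-C1 and N4-C9 measure on the way to the transition state, and where does the energy stand there? Once 25% of the stretch of the path in which the bonds change lies behind, the electronic energy at B3LYP-D3(BJ)/def2-SVP in the gas phase has come to 18.1 kcal/mol above the complex of the two partners; C3-C1 measures 2.34 Å (bond order 0.22), N4-C9 measures 2.38 Å (0.19).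

Where does the transition state lie? 31% of the stretch of the path in which the bonds change lies before the transition state.

How far have the two forming bonds changed at that point? The two forming bonds have made 26% of their change in bond order at the transition state, on average: by that measure (under 40% early, over 60% late) it is early; where it lies on the way, in per cent of the stretch, is another measure.

How high is the transition state? The calculation finds an 18.6 kcal/mol barrier above the complex of the two partners, in electronic energy at B3LYP-D3(BJ)/def2-SVP in the gas phase for this saddle point. Beside it stands a 20.5 kcal/mol barrier above the complex of the two partners, in electronic energy at ωB97M-V/def2-TZVP//B3LYP-D3(BJ)/def2-SVP in the gas phase. The path has a single stage.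

What do C3-C1 and N4-C9 measure further along the stretch? Once 77% of the stretch of the path in which the bonds change lies behind, the electronic energy at B3LYP-D3(BJ)/def2-SVP in the gas phase has come to 18.9 kcal/mol below the complex of the two partners; C3-C1 measures 1.68 Å (bond order 0.89), N4-C9 measures 1.86 Å (0.80). From the point at 77% of that stretch the energy has 30.5 kcal/mol yet to fall to the minimum at the product end of the path. The step as a whole comes to a reaction energy of -49.4 kcal/mol between the minima at the two ends of the path, in electronic energy at B3LYP-D3(BJ)/def2-SVP in the gas phase.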